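Start with what is drawn: `F/[CH:7]=[CH:3]/[CH:1]=[CH2:5].COC(=O)[C:2](F)=[CH2:6]>>COC(=O)[C@@:2]1(F)[CH2:5][CH:1]=[CH:3][C@@H:7](F)[CH2:6]1`. In `[CH2:5]=[CH:1]/[CH:3]=[CH:7]/F` a fluorine sits on C7 and the far end of the chain, C5, is a methylene end; C1 and C3 between them each carry one hydrogen. In `[CH2:6]=[C:2](F)C(=O)OC` the carbon C2 bears a fluorine and the ester group, and C6 is a methylene end. What has to change can be read from the product. Two bonds form, C5-C2 and C7-C6, so a six-membered ring closes. C1-C3 rises to a double bond, while C5-C1, C3-C7 and C2-C6 each drop to a single bond. The step drawn here, read from left to right, is a Diels-Alder reaction.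

The transition state is endo, with the ester carbonyl group s-cis to the C2-C6 double bond, and its reacting atoms form a ring of six atoms. The saddle point and the minima on both sides were optimised at B3LYP-D3(BJ)/def2-SVP, and every other level named in this text is a single point on those geometries. So what needs to be known? How high is the barrier, and how much does the number depend on the level that is asked? The level is B3LYP-D3(BJ)/def2-SVP in the gas phase and the energies are given in electronic energy, unless something else is named; a barrier is counted from the separated molecules.

The reference number is a barrier of 11.7 kcal/mol in electronic energy above the separated molecules at B3LYP-D3(BJ)/def2-SVP in the gas phase. What becomes of it once the dispersion term is taken away, on the same basis set? The calculation returns a barrier of 20.8 kcal/mol in electronic energy above the separated molecules at B3LYP/def2-SVP//B3LYP-D3(BJ)/def2-SVP in the gas phase. And if the dispersion term stays and the basis set is exchanged? That single point yields a barrier of 11.6 kcal/mol in electronic energy above the separated molecules at B3LYP-D3(BJ)/6-31G(d)//B3LYP-D3(BJ)/def2-SVP in the gas phase. What does a different functional give on this second basis set? The answer is a barrier of 14.0 kcal/mol in electronic energy above the separated molecules at M06-2X/6-31G(d)//B3LYP-D3(BJ)/def2-SVP in the gas phase. Back on the original basis set, another functional with the dispersion term brings a barrier of 10.1 kcal/mol in electronic energy above the separated molecules at PBE0-D3(BJ)/def2-SVP//B3LYP-D3(BJ)/def2-SVP in the gas phase. One level remains, with its own functional and its own basis set, and it stands at a barrier of 20.2 kcal/mol in electronic energy above the separated molecules at ωB97X-D/def2-TZVP//B3LYP-D3(BJ)/def2-SVP in the gas phase.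

Is the product side just as open to question? The reference value is a reaction energy in electronic energy between the separate, relaxed molecules of the two sides at B3LYP-D3(BJ)/def2-SVP in the gas phase that comes to -48.2 kcal/mol. Taking away the dispersion term leaves a reaction energy in electronic energy between the separate, relaxed molecules of the two sides at B3LYP/def2-SVP//B3LYP-D3(BJ)/def2-SVP in the gas phase that comes to -39.8 kcal/mol. The exchanged basis set brings a reaction energy in electronic energy between the separate, relaxed molecules of the two sides at B3LYP-D3(BJ)/6-31G(d)//B3LYP-D3(BJ)/def2-SVP in the gas phase that comes to -48.0 kcal/mol. Next in line stands a reaction energy in electronic energy between the separate, relaxed molecules of the two sides at M06-2X/6-31G(d)//B3LYP-D3(BJ)/def2-SVP in the gas phase that comes to -53.7 kcal/mol, and then comes a reaction energy in electronic energy between the separate, relaxed molecules of the two sides at PBE0-D3(BJ)/def2-SVP//B3LYP-D3(BJ)/def2-SVP in the gas phase that comes to -56.7 kcal/mol. The remaining single point ends on a reaction energy in electronic energy between the separate, relaxed molecules of the two sides at ωB97X-D/def2-TZVP//B3LYP-D3(BJ)/def2-SVP in the gas phase that comes to -47.2 kcal/mol.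

How large, then, is each shift of the barrier, level by level? Begin with the dispersion term: at B3LYP-D3(BJ)/def2-SVP, in electronic energy, the D3(BJ) dispersion term lowers the barrier, counted from the separated molecules, by 9.1 kcal/mol. Now the exchanged basis set: set against B3LYP-D3(BJ)/def2-SVP, B3LYP-D3(BJ)/6-31G(d)//B3LYP-D3(BJ)/def2-SVP moves the barrier, counted from the separated molecules, by 0.1 kcal/mol, which counts as about the same, both in electronic energy in the gas phase. What of the different functional on that basis set? Set against B3LYP-D3(BJ)/def2-SVP, M06-2X/6-31G(d)//B3LYP-D3(BJ)/def2-SVP raises the barrier, counted from the separated molecules, by 2.4 kcal/mol, both in electronic energy in the gas phase. The next functional can be put to the same test: set against B3LYP-D3(BJ)/def2-SVP, PBE0-D3(BJ)/def2-SVP//B3LYP-D3(BJ)/def2-SVP lowers the barrier, counted from the separated molecules, by 1.5 kcal/mol, both in electronic energy in the gas phase. That leaves the level with its own functional and basis set: set against B3LYP-D3(BJ)/def2-SVP, ωB97X-D/def2-TZVP//B3LYP-D3(BJ)/def2-SVP raises the barrier, counted from the separated molecules, by 8.5 kcal/mol, both in electronic energy in the gas phase.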